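Question: for the step `C[O:9][C@:7](C)(N)[C@H:4](C)[OH:1]>>C[O:9][C@H:4](C)[C@:7](C)(N)[OH:1]`, how high is the barrier, how long are the two breaking bonds at the saddle point, and where on the path does the transition state lie?

The forecaster pictured the two oxygen substituents trading places across the bond that joins C4 and C7. As drawn, `C[O:9][C@:7](C)(N)[C@H:4](C)[OH:1]` carries the methoxy oxygen O9 on C7, beside an amino group and a methyl group, and the hydroxyl oxygen O1 on C4, beside a methyl group. In `C[O:9][C@H:4](C)[C@:7](C)(N)[OH:1]` the two oxygens have swapped carbons. C7-O9 breaks and C4-O1 breaks, while C7-O1 forms and C4-O9 forms. The reacting atoms C4, C7, O1 and O9 make up a ring of four atoms at the transition state.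

The forecaster reasoned that such a four-centre exchange should be costly, since two carbon-oxygen bonds would have to be given up at once within a small ring with poor overlap. It reasoned that the nitrogen lone pair on C7 would steady positive character there, and that the methyl group on C4 would help somewhat. The forecaster thought that the lone pairs of the oxygens would make them good bridging atoms. Even so, the barrier was expected to stand above that of an ordinary polar step. The forecaster argued that reactant and product should differ little in energy, since each would carry one hydroxyl and one methoxy group on the same pair of carbons. The forecaster concluded that the saddle point would lie midway along the path, and that both breaking bonds would be stretched to one and the same length.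

Now the answer, beginning with geometry. At the start the optimised structures have C7-O9 measuring 1.45 Å at the reactant end of the path and C4-O1 measuring 1.41 Å. At the top of the path the bond from C7 to the methoxy oxygen appears as C7-O9 measuring 2.22 Å at the transition state. The forecast of 2.02 Å for C7-O9 was 0.20 Å too short. The bond from C4 to the hydroxyl oxygen comes out as C4-O1 measuring 1.90 Å. On this second length, the forecast of 2.02 Å for C4-O1 was 0.12 Å too long, which counts as a hit. The two new contacts are found as C7-O1 measuring 2.10 Å and C4-O9 measuring 1.94 Å. The saddle point is marked by a single imaginary frequency of 694i cm-1.

The next question is how far each bond has come, and a convention is needed for it: the bond orders are of Wiberg's kind, in the IAO basis and the charges are IAO charges, at B3LYP-D3(BJ)/def2-SVP. For the two breaking bonds, C7-O9 has covered 86% of the way to its product bond order at the transition state, and C4-O1 has covered 58% of the way to its product bond order. For the two forming bonds, C7-O1 has covered 22% of the way to its product bond order, and C4-O9 has covered 37% of the way to its product bond order. Over the whole set, the four forming and breaking bonds have made 51% of their change in bond order on average. The calculation also assigns a synchronicity of 0.72 at the transition state, and along the path the bonds change in one stage. As to the place of the saddle point on the path, the blind forecast that the transition state would be central holds: this is a central transition state.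

The energies remain, and they too need a convention: unless something else is named, an energy here is an electronic energy at ωB97M-V/def2-TZVP on geometries from B3LYP-D3(BJ)/def2-SVP in the gas phase, and a barrier is counted from the minimum at the reactant end of the path. The swap of the two oxygens ends with a reaction energy in electronic energy between the minima at the two ends of the path at ωB97M-V/def2-TZVP//B3LYP-D3(BJ)/def2-SVP in the gas phase that comes to -2.4 kcal/mol. Two other functionals were tried on the same geometries. One yields a 68.7 kcal/mol barrier in electronic energy above the minimum at the reactant end of the path at B3LYP-D3(BJ)/def2-SVP in the gas phase. Another yields a 78.0 kcal/mol barrier in electronic energy above the minimum at the reactant end of the path at M06-2X/def2-TZVP//B3LYP-D3(BJ)/def2-SVP in the gas phase. The answer to the question of height is a 72.4 kcal/mol barrier in electronic energy above the minimum at the reactant end of the path at ωB97M-V/def2-TZVP//B3LYP-D3(BJ)/def2-SVP in the gas phase. The blind forecast of 58.0 kcal/mol for the barrier in electronic energy above the minimum at the reactant end of the path at ωB97M-V/def2-TZVP//B3LYP-D3(BJ)/def2-SVP in the gas phase was 14.4 kcal/mol too low.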